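In `C[C@@H:7]1[S:6][CH:1]=[C:4]1C(=O)C(F)(F)F>>C/[CH:7]=[C:4](\C(=O)C(F)(F)F)[CH:1]=[S:6]`, a methyl group and a hydrogen sit on C7, and a trifluoroacetyl group sits on the neighbouring C4. The carbonyl carbon of that group is bonded directly to C4, and three fluorines sit on the carbon beside it. C1 carries one hydrogen. C7 is a stereocentre in the drawing.

The left-hand structure holds a four-membered ring with one sulfur atom in it. Going round that ring one meets S6, C1, C4 and C7, and a double bond joins C1 and C4. The right-hand structure holds no ring. There S6 stands at the end of an open chain, doubly bonded to C1; C1 is singly bonded to C4; and C4 is doubly bonded to C7, which still bears its methyl group. The trifluoroacetyl group stays on C4.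

Reading across the arrow, S6-C7 breaks. S6-C1 rises to a double bond, C4-C7 rises to a double bond, and C1-C4 drops to a single bond.

As drawn, from left to right, this step is a four-electron ring opening of a 2H-thiete.

The drawing shows the two ends and nothing of the way between them. That way has to be followed through computed energies and bond orders. Here the level is B3LYP-D3(BJ)/def2-SVP in the gas phase, energies are told in electronic energy and a barrier is measured from the minimum at the reactant end of the path, save where something else is named. The bond orders are of Wiberg's kind, in the IAO basis.

The bond to watch is S6-C7. How long is it, and what bond order does it keep, on the way to the transition state? 49% into the stretch of the path in which the bonds change, the electronic energy at B3LYP-D3(BJ)/def2-SVP in the gas phase stands at 19.9 kcal/mol above the minimum at the reactant end of the path; S6-C7 is 2.46 Å long (bond order 0.61).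

At what point of the stretch has S6-C7 made its change up to the midway mark? S6-C7 has made half of its change by 55% of the stretch of the path in which the bonds change.

Where does the transition state lie? The transition state is reached at 57% of that stretch.

How high does it stand? The climb comes out as a barrier of 20.3 kcal/mol in electronic energy above the minimum at the reactant end of the path at B3LYP-D3(BJ)/def2-SVP in the gas phase. Beside it stands a barrier of 26.5 kcal/mol in electronic energy above the minimum at the reactant end of the path at ωB97M-V/def2-TZVP//B3LYP-D3(BJ)/def2-SVP in the gas phase.

How far has the bond change come at the transition state? Judged by how far the bond change has come at the transition state, 53% (under 40% early, over 60% late), the transition state is central; the per cent of the stretch says where it lies on the way, which is another measure. The path runs in one stage.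

On the far side of the transition state, S6-C7 is again the bond to look at. What remains of it there? 96% into the stretch of the path in which the bonds change, the electronic energy at B3LYP-D3(BJ)/def2-SVP in the gas phase stands at 13.3 kcal/mol above the minimum at the reactant end of the path; S6-C7 is 2.82 Å long (bond order 0.17). The point at 96% of that stretch is not the path's end: its energy stands 11.3 kcal/mol above the minimum at the product end of the path. The calculation finds a 2.0 kcal/mol reaction energy in electronic energy between the minima at the two ends of the path at B3LYP-D3(BJ)/def2-SVP in the gas phase.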